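Both reactions start from the same bromodiene, `[CH2:4]=[CH:5][C:2](=[CH2:8])Br`, whose bromine sits on C2, an inner carbon joined to C8 and to C5. Its two ends, C8 and C4, are unsubstituted methylene carbons. The partner is an aldehyde, `[O:1]=[CH:7]C1CC1` in the cyclopropyl member and `C[CH:7]=[O:1]` in the methyl member, and its carbonyl unit consists of C7 and O1. C8-C7 forms and C4-O1 forms, closing a six-membered ring. The one change is the group on C7: a cyclopropyl ring in one member, a methyl group in the other. That group stands directly on a reacting atom, one that gains a bond, while the diene is identical across the pair.

The forecaster pictured the cyclopropyl ring as a donor toward the carbonyl through its bent ring bonds. It reasoned that this delocalization should stabilize the free aldehyde and make C7 less electrophilic, while a methyl group should leave the carbonyl more reactive. The forecaster expected the methyl member to have the lower barrier, and it guessed a figure for the gap.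

Unless something else is named, an energy here is an electronic energy at ωB97M-V/def2-TZVP on geometries from B3LYP-D3(BJ)/def2-SVP in the gas phase, and a barrier is counted from the separated molecules. The blind forecast that the methyl member would have the lower barrier holds: the barrier in electronic energy above the separated molecules at ωB97M-V/def2-TZVP//B3LYP-D3(BJ)/def2-SVP in the gas phase for the cyclopropyl member, 27.2 kcal/mol, is higher than that for the methyl member, 25.5 kcal/mol. As for the size of the difference, the blind forecast of 1.2 kcal/mol for the gap by which the methyl member would lie below the other, both barriers taken in electronic energy above the separated molecules at ωB97M-V/def2-TZVP//B3LYP-D3(BJ)/def2-SVP in the gas phase, came out 0.5 kcal/mol too small, which counts as a hit. Set side by side, the barrier in electronic energy above the separated molecules at ωB97M-V/def2-TZVP//B3LYP-D3(BJ)/def2-SVP in the gas phase of the methyl member lies 1.7 kcal/mol below that of the cyclopropyl member.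

The varied group stands on C7. The bond to ask about next is C8-C7, and then C4-O1, at the oxygen of the same carbonyl. The bond orders are of Wiberg's kind, in the IAO basis, at B3LYP-D3(BJ)/def2-SVP. The two members are about the same in the C8-C7 distance, the C4-O1 distance, the share of its change in bond order that C8-C7 has made and the share of its change in bond order that C4-O1 has made, all at the transition state. Along the path from the separated molecules to the ring, the transition state is central in both members.

The step ends at the ring products, `Br[C:2]1=[CH:5][CH2:4][O:1][C@@H:7](C2CC2)[CH2:8]1` for the cyclopropyl member and `C[C@H:7]1[CH2:8][C:2](Br)=[CH:5][CH2:4][O:1]1` for the methyl member, each with its bromine still on C2. For the whole step, the reaction energy in electronic energy between the separate, relaxed molecules of the two sides at ωB97M-V/def2-TZVP//B3LYP-D3(BJ)/def2-SVP in the gas phase for the methyl member, -28.6 kcal/mol, is lower than that for the cyclopropyl member, -25.8 kcal/mol. Taken on the method that supplied the geometries, the barrier in electronic energy above the separated molecules at B3LYP-D3(BJ)/def2-SVP in the gas phase for the methyl member, 20.0 kcal/mol, is lower than that for the cyclopropyl member, 22.3 kcal/mol.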